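The sulfonium ylide `[CH2-:9][S@+:4](C(OC)OC)[C:3](C)(C)[CH3:1]` has a tert-butyl group and a dimethoxymethyl group on its positively charged sulfur S4, and a negatively charged methylene carbon, C9, bonded to that same sulfur. With its labels, the whole step is drawn as `COC(OC)[S@@+:4]([CH2-:9])[C:3](C)(C)[CH3:1]>>COC(OC)[S:4][CH3:9].C[C:3](C)=[CH2:1]`. As drawn, from left to right, this step is an alpha',beta elimination of a free sulfonium ylide over five centres, the ylide carbon taking the beta hydrogen, giving an alkene and a sulfide. The right-hand side holds two molecules: the uncharged sulfide `COC(OC)[S:4][CH3:9]`, dimethoxymethyl methyl sulfide, and the alkene `[CH2:1]=[C:3](C)C`, isobutene. In the ylide, C3 is the quaternary carbon of the tert-butyl group, C1 is one of its three methyl carbons, and H1 is one of the three hydrogens on C1. The five centres form a chain through the ylide: C9, S4, C3, C1, H1. On the product side there is one new bond, H1-C9, and it turns the methylene carbon C9 into the methyl group of the sulfide. Two bonds are gone: H1-C1 and C3-S4. The loss of C3-S4 separates the four carbons of the alkene from the sulfur. C1-C3 rises to a double bond, with C1 as the methylene end of the alkene and C3 as the end bearing two methyl groups. Neither S4 nor C9 carries a formal charge on the product side. S4 is drawn with a defined configuration in the ylide, and in the sulfide it has none. The class is one in which one molecule becomes two; the geometries, the harmonic frequencies and the energies all come from one level, B3LYP-D3(BJ)/def2-SVP in the gas phase; the two reaction energies told here are taken between the separate, relaxed molecules of the two sides, as the product side's energy less the reactant side's. For this step the calculation gives a reaction energy of -32.8 kcal/mol in electronic energy and of -34.0 kcal/mol with zero-point energy: its correction is -1.2 kcal/mol. Every vibration keeps some energy even at absolute zero, its zero-point energy; two molecules made from one have fewer vibrations together than the one had. Taking every class together, over 8,144 computed steps in which one molecule becomes two, none larger than 24 non-hydrogen atoms, the corrections have their median at -3.8 kcal/mol; -5.0 kcal/mol to -2.4 kcal/mol holds four in five; so a step of no known class is estimated by its electronic reaction energy less 3.8 kcal/mol, with 1.4 kcal/mol as the margin. Among 50 counted steps of this class the median correction is -1.2 kcal/mol; -1.7 kcal/mol to -1.0 kcal/mol holds four in five; the step told here stands inside that range. To estimate the reaction energy with zero-point energy of a further step of this class, take 1.2 kcal/mol off its electronic reaction energy and allow 0.5 kcal/mol, that range's farthest reach from its median; neither margin says how accurate a reaction energy is at this level: each measures the spread of the correction. Worked on this step, the rule by the count of molecules gives -36.6 kcal/mol; computed: -34.0 kcal/mol; 2.6 kcal/mol apart, outside the count's margin of 1.4 kcal/mol. The class's rule on this step: -32.8 kcal/mol less 1.2 kcal/mol gives -34.0 kcal/mol, which is the computed value to the tenth; of the two the class's rule lands nearer.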